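Start with what the drawing shows, the groups on and beside the reacting atoms: `C[N+:5](=[CH2:1])[N-:7]C(=O)C(F)(F)F.Fc1cccc([C:9]#[CH:2])c1>>C[N:5]1[CH2:1][CH:2]=[C:9](c2cccc(F)c2)[N:7]1C(=O)C(F)(F)F`. As drawn, from left to right, this step is a 1,3-dipolar cycloaddition of an azomethine imine to an alkyne. Partner A is `[CH2:1]=[N+:5](C)[N-:7]C(=O)C(F)(F)F`, which bears C1, N5 and N7, and partner B is `[CH:2]#[C:9]c1cccc(F)c1`, which bears C2 and C9.

What can be read off before anything is computed? C1 is a bare methylene end, double-bonded to N5, and N5 carries a methyl group and the formal positive charge. N7 carries the formal negative charge and the trifluoroacetyl group. C2 is the terminal alkyne carbon with its one hydrogen, while C9 carries the fluorinated phenyl ring. Two bonds form, C1-C2 and N7-C9. C1-N5 drops to a single bond, and the triple bond C2-C9 becomes a double bond. The product is a five-membered ring.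

Which of the two new bonds comes first, and what would the climb cost? The forecaster reasoned that C1 would be the best acceptor site of partner A and C2 the better donor end of partner B. It reasoned that the acyl group would weaken N7 as a nucleophile. The aryl group at C9 should also hold N7-C9 back. The forecaster concluded that C1-C2 would be further along than N7-C9 at the transition state. The forecaster expected N7-C9 to be longer than C1-C2 there. The forecaster reasoned that bringing two molecules together would add an entropic penalty to the free-energy barrier. It reasoned that the acyl group would raise that barrier further by stabilizing the starting dipole.

Those are claims, and each needs testing. How long are the two forming bonds at the transition state? The optimised structure has C1-C2 at 2.08 Å and N7-C9 at 2.69 Å at the transition state. The forecast of 2.20 Å for C1-C2 proved 0.12 Å too long, which counts as a hit. The forecast of 2.45 Å for N7-C9 proved 0.24 Å too short. For comparison, the finished ring has C1-C2 measuring 1.51 Å at the product end of the path and N7-C9 measuring 1.43 Å.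

Lengths need a second witness. Charges are IAO charges and bond orders are Wiberg bond orders in the IAO basis, at B3LYP-D3(BJ)/def2-SVP. How far has each bond come? C1-C2 stands at 37% of its change in bond order at the transition state, and N7-C9 stands at 12% of its change in bond order. The bond order of C1-C2 at the transition state, 0.38, is larger than that of N7-C9, 0.12. The blind forecast that C1-C2 would be further along than N7-C9 at the transition state holds: at the transition state, N7-C9 is less advanced than C1-C2. As for the sequence, along the path C1-C2 changes before N7-C9. Where on the path does this structure stand? The transition state is early. Is there an intermediate on the way? The path runs in one stage. A sceptic also asks what the saddle point is moving along. It has a single imaginary frequency of 363i cm-1, and of the stretching of the two forming bonds in the imaginary mode, C1-C2 makes up 94%.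

Which partner gives electrons? Partner B has given up 0.07 e of charge at the transition state, and partner A has taken up 0.07 e of charge at the transition state. Among the frontier orbitals, the gap from the HOMO of partner A to the LUMO of partner B at B3LYP-D3(BJ)/def2-SVP, 5.4 eV, is larger than the gap from the HOMO of partner B to the LUMO of partner A at B3LYP-D3(BJ)/def2-SVP, 4.4 eV.

What does it cost to bend each partner into shape? First the terms: energies are given in free energy (low modes after Grimme, 1 M) at ωB97M-V/def2-TZVP//B3LYP-D3(BJ)/def2-SVP in the gas phase and a barrier is counted from the separated molecules, unless something else is named. The 13.1 kcal/mol of electronic energy to distort partner A, the 7.9 kcal/mol of electronic energy to distort partner B and the electronic interaction energy of -16.3 kcal/mol between them add up to the barrier of 4.7 kcal/mol in electronic energy above the separated molecules at B3LYP-D3(BJ)/def2-SVP in the gas phase.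

How high is the barrier in free energy? The calculation arrives at a 25.5 kcal/mol barrier at ωB97M-V/def2-TZVP//B3LYP-D3(BJ)/def2-SVP in the gas phase, in free energy (low modes after Grimme, 1 M), above the separated molecules. The blind forecast of 26.0 kcal/mol for the barrier in free energy (low modes after Grimme, 1 M) above the separated molecules at ωB97M-V/def2-TZVP//B3LYP-D3(BJ)/def2-SVP in the gas phase proved 0.5 kcal/mol too high, which counts as a hit. And where does the step end? It ends at a reaction energy of -40.9 kcal/mol at ωB97M-V/def2-TZVP//B3LYP-D3(BJ)/def2-SVP in the gas phase, in free energy (low modes after Grimme, 1 M), between the separate, relaxed molecules of the two sides.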